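`N#C[C:7]1=[C:3](C#N)[C@@H:4]2[CH2:8][CH2:11][C@H:5]1[CH:9]=[C:10]2c1ccccc1Cl`

C4-C8 and C5-C11 have to break in `N#C[C:7]1=[C:3](C#N)[C@@H:4]2[CH2:8][CH2:11][C@H:5]1[CH:9]=[C:10]2c1ccccc1Cl>>N#C[c:7]1[c:3](C#N)[cH:4][c:10](-c2ccccc2Cl)[cH:9][cH:5]1.[CH2:8]=[CH2:11]`, and the drawing marks no bond as forming.

The step drawn here, read from left to right, is a retro-Diels-Alder loss of an alkene from a bicyclooctadiene to an arene.

What is the reactant? `N#C[C:3]1=[C:7](C#N)[C@@H:5]2[CH:9]=[C:10](c3ccccc3Cl)[C@H:4]1[CH2:8][CH2:11]2` has two bridgehead carbons, C4 and C5, each carrying one hydrogen, and three two-carbon bridges between them. One bridge is C3 and C7, joined by a double bond, with C3 bonded to C4, C7 bonded to C5, and a cyano group on each. A second bridge is C10 and C9, also joined by a double bond: C10 is bonded to C4 and carries an ortho-chlorophenyl group, while C9 is bonded to C5 and carries one hydrogen. The third bridge is the pair of methylene carbons C8 and C11, with C8 on C4 and C11 on C5.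

Which bridge leaves? The methylene pair does, as `[CH2:8]=[CH2:11]`, and C8-C11 rises to a double bond.

What becomes of the remaining atoms? They make up `N#C[c:7]1[cH:5][cH:9][c:10](-c2ccccc2Cl)[cH:4][c:3]1C#N`, whose benzene ring is the six-membered ring of C3, C4, C10, C9, C5 and C7 in the reactant. The double bonds drawn between C3 and C7 and between C9 and C10 become bonds of that benzene ring.

The geometries are those optimised in the gas phase, and a solvent model enters by single-point energies on them; barriers are told in electronic energy, at B3LYP-D3(BJ)/def2-SVP; as its zero a barrier has the reactant at its lowest located minimum.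

The barrier of this step is 31.1 kcal/mol in the gas phase, 30.7 kcal/mol in a conductor-like polarizable continuum model of acetonitrile, and the shift is -0.4 kcal/mol.

Taking the 158 counted steps of the class together, eight of ten shifts lie from -1.2 kcal/mol to -0.1 kcal/mol, around a median of -0.7 kcal/mol; this step is one of the counted; it lies within that span.

Turning to a further step of this class, its barrier in the gas phase less 0.7 kcal/mol stands for the one in the conductor-like model of acetonitrile, plus or minus 0.6 kcal/mol (so far does the span reach from its median); such a margin leaves the continuum model's own error aside; at 0.6 kcal/mol the margin is over half of the median's 0.7 kcal/mol: the rule says which way the barrier shifts rather than how far.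

For the step at hand, 31.1 kcal/mol less 0.7 kcal/mol gives 30.4 kcal/mol, and the calculation in the conductor-like model of acetonitrile has 30.7 kcal/mol, and that leaves 0.3 kcal/mol, inside the margin; the barrier in the gas phase, left as it is, lies 0.4 kcal/mol from the value computed in the conductor-like model of acetonitrile.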